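`CC(C)(C)[C:4]([O:7][CH2:9][CH:5]=[CH2:2])=[S:6]`

A: C4 carries a tert-butyl group, a double bond to S6 and a single bond to O7. O7 bears an allyl group, whose chain runs C9, C5, C2. The whole step is drawn as `CC(C)(C)[C:4]([O:7][CH2:9][CH:5]=[CH2:2])=[S:6]>>CC(C)(C)[C:4](=[O:7])[S:6][CH2:2][CH:5]=[CH2:9]`.

B: Which bonds have to change?

A: S6-C2 forms and O7-C9 breaks. C4-O7 rises to a double bond, and S6-C4 drops to a single bond. C9-C5 rises to a double bond, and C5-C2 drops to a single bond. The reacting atoms O7, C9, C5, C2, S6 and C4 form a ring of six atoms, a boat at the transition state.

A: The step drawn here, read from left to right, is a concerted [3,3] rearrangement of an O-allylic thiono compound to the S-allylic thiolo compound.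

B: What would one expect from these structures for the height of the barrier?

A: The forecaster thought the boat would carry an energy penalty from eclipsing of the two allylic fragments. It reasoned that the long bonds of sulfur would make that penalty smaller. It judged that some penalty would remain in the barrier.

B: And the position of the saddle point?

A: The forecaster reasoned that the carbon-oxygen double bond of the product would be far stronger than the carbon-sulfur double bond of the reactant. It concluded that the transition state should come early because the product would be much more stable. The forecaster expected the breaking of O7-C9 to run ahead of the making of S6-C2. It thought the shift would pass one saddle with no intermediate, and that the path would run in one stage.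

B: Then let us walk the path. What are the terms?

A: The level is B3LYP-D3(BJ)/def2-SVP in the gas phase and the energies are given in electronic energy, unless something else is named; a barrier is counted from the minimum at the reactant end of the path. Charges are IAO charges and bond orders are Wiberg bond orders in the IAO basis.

B: Start with S6-C2 and O7-C9. Where do they stand?

A: 4% into the stretch of the path in which the bonds change, the electronic energy at B3LYP-D3(BJ)/def2-SVP in the gas phase stands at 16.4 kcal/mol above the minimum at the reactant end of the path; S6-C2 is 2.76 Å long (bond order 0.07), O7-C9 is 1.51 Å long (0.84).

B: Where does the transition state lie?

A: The transition state comes at 36% of the stretch of the path in which the bonds change. The blind forecast that the transition state would be early does not hold: the two forming and breaking bonds have made 42% of their change in bond order at the transition state, on average: by that measure (under 40% early, over 60% late) it is central; where it lies on the way, in per cent of the stretch, is another measure.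

B: How high is that saddle point?

A: The calculation gives a barrier of 32.6 kcal/mol in electronic energy above the minimum at the reactant end of the path at ωB97M-V/def2-TZVP//B3LYP-D3(BJ)/def2-SVP in the gas phase. Beside it stands a barrier of 27.2 kcal/mol in electronic energy above the minimum at the reactant end of the path at B3LYP-D3(BJ)/def2-SVP in the gas phase. The blind forecast of 33.0 kcal/mol for the barrier in electronic energy above the minimum at the reactant end of the path at B3LYP-D3(BJ)/def2-SVP in the gas phase was 5.8 kcal/mol too high.

B: Do S6-C2 and O7-C9 change together or one after the other?

A: At the transition state, S6-C2 is less advanced than O7-C9. O7-C9 reaches half of its change at 36% of the stretch of the path in which the bonds change, and S6-C2 reaches half of its change at 48% of that stretch. The blind forecast that O7-C9 would change before S6-C2 along the path has the numbers leaning in its favour: they put O7-C9 ahead, though not by enough on every measure for a firm call.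

B: How many stages does the path have?

A: The forecast that the path would run in one stage holds: the path has a single stage.

B: Back to S6-C2 and O7-C9. Where do they stand at the far side of the stretch?

A: 96% into the stretch of the path in which the bonds change, the electronic energy at B3LYP-D3(BJ)/def2-SVP in the gas phase stands at 6.2 kcal/mol above the minimum at the reactant end of the path; S6-C2 is 2.00 Å long (bond order 0.88), O7-C9 is 2.42 Å long (0.03). The point at 96% of that stretch is not the path's end: its energy stands 18.9 kcal/mol above the minimum at the product end of the path. The step has a reaction energy of -12.7 kcal/mol in electronic energy between the minima at the two ends of the path at B3LYP-D3(BJ)/def2-SVP in the gas phase.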